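The step runs as drawn: `[Pd+:2](<-[P:4](C(C)C)(C(C)C)C(C)C)([c:6]1c(Oc2cc(OC)c(C[C@@H]3SC(=O)NC3=O)cc2)ncc(c1)C(F)(F)F)<-[OH:3][B-:1](O)(O)[c:5]1cccs1>>[Pd:2]([c:5]1cccs1)(<-[P:4](C(C)C)(C(C)C)C(C)C)([c:6]1c(ncc(C(F)(F)F)c1)Oc1ccc(c(OC)c1)C[C@@H]1SC(=O)NC1=O)<-[OH:3][B:1](O)O`. At the far end of the starting form, a thiazolidinedione ring hangs by a methylene link from a benzene ring bearing a methoxy group; an ether oxygen joins that ring to a pyridine ring with a trifluoromethyl group, and C6 of the pyridine is bonded to Pd2. The phosphine is triisopropylphosphine, bound through P4. O3 is bonded to Pd2 and to B1, and B1 also carries two hydroxyl groups and C5 of the thienyl ring. The drawing leaves it out, but C5 bridges B1 and Pd2 from the start. The step is an aryl transfer from boron to palladium (a transmetalation). Pd2-C5 forms and C5-B1 breaks. Behind the energies and structures stands a neural network potential, OrbMol v2.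

The forecaster read the start as an internal ion pair, with cationic palladium and anionic boron held together through O3. The electron-rich thienyl carbon seemed already to lean into the vacant site opposite P4, and most of the cost of organising the four-membered ring appeared to be paid in the starting minimum. The forecaster pictured C5 shifting to palladium while boron relaxed towards trigonal, leaving O3 on the metal as part of a weakly held neutral boric acid. The electron-poor pyridine ring was thought to keep the metal electrophilic and help the transfer. A ready migration and existing ring strain suggested a modest barrier, while charge neutralisation and a strong new palladium–carbon bond pointed clearly downhill. At the saddle point, the forming bond was expected to sit slightly beyond its final length and the breaking bond to be moderately stretched.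

Only this step of the coupling was computed, starting from the bound boronate. Pd2-C5 is 2.30 Å at the outset, 2.15 Å at the top and 2.04 Å at the finish. C5-B1 goes from 1.66 Å at the outset to 1.96 Å at the top. On the forming bond at the transition state the forecaster offered 2.22 Å, which is 0.07 Å too long. The guess for the breaking bond at the saddle point, 1.88 Å, was 0.08 Å too short. At the top C5 stands opposite P4, and O3 opposite C6. The angle C6-Pd2-C5 goes from 105° through 93° at the top to 88°. At the outset the angle C6-Pd2-O3 is 174°, at the top 171°, at the finish 173°. Pd2-C6 stays at 1.98 Å throughout. Pd2-P4 goes from 2.27 Å at the outset to 2.31 Å at the top and to 2.38 Å at the finish. The potential stands in for ωB97M-V in def2-TZVPD. At the outset the total of the angles between the oxygens at B1 is 331°, at the top 342°, at the finish 360°. Counting starts at the starting form, in gas-phase electronic energy. The profile places a saddle point 6.8 kcal/mol above the start. One starting conformer stands behind the barrier. For the barrier the forecast came to 10.0 kcal/mol, 3.2 kcal/mol too high. The step ends 7.8 kcal/mol below its start, leaving 14.6 kcal/mol for the reverse step. For end minus start the guess was -16.0 kcal/mol, 8.2 kcal/mol too low.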